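The question is how high the barrier is for the step that splits `CCC[C@H:1]1[CH2:7][C:5](=O)[O:9]1` into `CCCC=O` and `C=C=O`, and how that number depends on what is counted.

C1 carries the propyl chain and one hydrogen, and it is bonded to the ring oxygen O9 and to the ring methylene C7. C5 is the carbonyl carbon of the ester group, bonded to O9 and C7. The reactant holds a four-membered ring of three carbons and one oxygen. C7-C1 breaks and O9-C5 breaks in the same step. C7-C5 rises to a double bond and C1-O9 rises to a double bond, which gives the ketene and the aldehyde.

The forecaster reasoned that releasing the small ring should ease the step. The forecaster expected lone-pair donation from O9 to help the opening at C1. It thought that breaking a carbon-carbon bond and a carbon-oxygen bond in one step away from any polar medium would still be costly. The forecaster expected the opened ring and the new aldehyde carbonyl to push toward the products. It reasoned that ketene would be a high-energy cumulene and that the ester group's stabilisation would be lost. It judged that trading two sigma bonds for two pi bonds should be unfavourable, so the products should lie above the reactant in electronic energy.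

Barriers are counted from the reactant at its lowest located minimum; unless something else is named they are given in electronic energy, in the gas phase, at ωB97M-V/def2-TZVP//B3LYP-D3(BJ)/def2-SVP. The calculation places the saddle point at a barrier of 57.8 kcal/mol in electronic energy above the reactant at its lowest located minimum at ωB97M-V/def2-TZVP//B3LYP-D3(BJ)/def2-SVP in the gas phase. The blind forecast of 45.0 kcal/mol for the barrier in electronic energy above the reactant at its lowest located minimum at ωB97M-V/def2-TZVP//B3LYP-D3(BJ)/def2-SVP in the gas phase came out 12.8 kcal/mol too low. Between the two sides the calculation finds a reaction energy in electronic energy between the separate, relaxed molecules of the two sides at ωB97M-V/def2-TZVP//B3LYP-D3(BJ)/def2-SVP in the gas phase that comes to 31.5 kcal/mol. Concerning the balance of the two sides, the blind forecast of 10.0 kcal/mol for the reaction energy in electronic energy between the separate, relaxed molecules of the two sides at ωB97M-V/def2-TZVP//B3LYP-D3(BJ)/def2-SVP in the gas phase came out 21.5 kcal/mol too low.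

The kinds of energy now come in turn. Zero-point energy comes first, with a barrier of 54.5 kcal/mol in electronic energy with zero-point energy above the reactant at its lowest located minimum at ωB97M-V/def2-TZVP//B3LYP-D3(BJ)/def2-SVP in the gas phase. Enthalpy is the next kind, with a barrier of 54.9 kcal/mol in enthalpy above the reactant at its lowest located minimum at ωB97M-V/def2-TZVP//B3LYP-D3(BJ)/def2-SVP in the gas phase. Free energy comes next, and the calculation arrives at a barrier of 54.1 kcal/mol in free energy (harmonic, 1 atm) above the reactant at its lowest located minimum at ωB97M-V/def2-TZVP//B3LYP-D3(BJ)/def2-SVP in the gas phase. The treatment of the low modes brings a barrier of 54.1 kcal/mol in free energy (low modes after Grimme, 1 atm) above the reactant at its lowest located minimum at ωB97M-V/def2-TZVP//B3LYP-D3(BJ)/def2-SVP in the gas phase.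

For a dissolved species the standard state is the reference concentration at which its free energy is stated, here molar in place of a fixed gas pressure. On that reference the harmonic figure is a barrier of 54.1 kcal/mol in free energy (harmonic, 1 M) above the reactant at its lowest located minimum at ωB97M-V/def2-TZVP//B3LYP-D3(BJ)/def2-SVP in the gas phase, and the low-mode figure is a barrier of 54.1 kcal/mol in free energy (low modes after Grimme, 1 M) above the reactant at its lowest located minimum at ωB97M-V/def2-TZVP//B3LYP-D3(BJ)/def2-SVP in the gas phase.

The kind of energy now stays electronic while the functional and basis set change on the same geometries. On the geometries optimised at B3LYP-D3(BJ)/def2-SVP, the saddle point's and those of the minima on both sides, the barrier in electronic energy above the reactant at its lowest located minimum in the gas phase comes to 54.1 kcal/mol at B3LYP-D3(BJ)/def2-SVP, 57.8 kcal/mol at M06-2X/6-311+G(d,p), 60.0 kcal/mol at PBE0-D3(BJ)/def2-SVP, 59.5 kcal/mol at ωB97X-D/6-311+G(d,p) and 57.8 kcal/mol at ωB97M-V/def2-TZVP.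

Solvent comes last, through continuum models of two media. Going from the gas phase to the SMD (solvation model based on density) continuum model of acetonitrile at B3LYP-D3(BJ)/def2-SVP, in electronic energy, raises the barrier, counted from the reactant at its lowest located minimum, by 1.5 kcal/mol. Going from the gas phase to the SMD (solvation model based on density) continuum model of toluene at B3LYP-D3(BJ)/def2-SVP, in electronic energy, raises the barrier, counted from the reactant at its lowest located minimum, by 1.1 kcal/mol.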